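In the diene `F/[CH:2]=[CH:1]/[CH:6]=[CH2:9]` a fluorine atom sits on the terminal carbon C2, while the other terminus, C9, is an unsubstituted methylene end. In the alkene `NC(=O)[CH:5]=[CH2:7]` the primary amide group is attached to C5, and C7 is a plain methylene end. The product `NC(=O)[C@@H:5]1[CH2:9][CH:6]=[CH:1][C@H:2](F)[CH2:7]1` is a six-membered carbocycle. Reading the two sides against each other, C9-C5 forms and C2-C7 forms, so the carbon that bears fluorine is joined to the methylene end of the alkene, and the carbon that bears the amide group is joined to the methylene end of the diene. Within the diene, C6-C1 rises to a double bond, C9-C6 drops to a single bond and C1-C2 drops to a single bond; in the alkene, C5-C7 drops to a single bond. At the saddle point the reacting atoms form a ring of six atoms, the diene is s-cis, and the approach is endo.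

How high does this saddle point lie, and which number deserves to be called the barrier? A convention comes before any value: barriers are counted from the separated molecules; unless something else is named they are given in electronic energy, in the gas phase, at ωB97M-V/def2-TZVP//B3LYP-D3(BJ)/def2-SVP. On that footing the calculation finds a 17.7 kcal/mol barrier in electronic energy above the separated molecules at ωB97M-V/def2-TZVP//B3LYP-D3(BJ)/def2-SVP in the gas phase. What happens to this figure as the kind of energy is changed step by step? For the vibrational ground state, going from electronic energy to electronic energy with zero-point energy at B3LYP-D3(BJ)/def2-SVP in the gas phase raises the barrier, counted from the separated molecules, by 1.9 kcal/mol. With thermal terms included, going from electronic energy to enthalpy at B3LYP-D3(BJ)/def2-SVP in the gas phase moves the barrier, counted from the separated molecules, by 0.9 kcal/mol, which counts as about the same. What comes next on the way to a rate? The free energy of activation is the difference in free energy between the transition state and its reference state, the quantity that enters the rate constant in transition state theory. The optimised structures and their frequencies lead to a 32.8 kcal/mol barrier in free energy (harmonic, 1 atm) above the separated molecules at ωB97M-V/def2-TZVP//B3LYP-D3(BJ)/def2-SVP in the gas phase. How are the softest vibrations to be counted? With the alternative treatment the same saddle point shows a 33.2 kcal/mol barrier in free energy (low modes after Grimme, 1 atm) above the separated molecules at ωB97M-V/def2-TZVP//B3LYP-D3(BJ)/def2-SVP in the gas phase. Which standard state is meant? Referred to the other one, the harmonic value is a 30.9 kcal/mol barrier in free energy (harmonic, 1 M) above the separated molecules at ωB97M-V/def2-TZVP//B3LYP-D3(BJ)/def2-SVP in the gas phase, and with both changes made the computed result is a 31.3 kcal/mol barrier in free energy (low modes after Grimme, 1 M) above the separated molecules at ωB97M-V/def2-TZVP//B3LYP-D3(BJ)/def2-SVP in the gas phase.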